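At the reactant end of the path no bond has started to change, and the molecules are those on the left of the arrow: `COC(=O)[C:2](C#N)=[N+:8]=[N-:9].C/[N:7]=[CH:3]/CC(F)F>>COC(=O)[C@@:2]1(C#N)[N:8]=[N:9][N:7](C)[C@@H:3]1CC(F)F`. As drawn, from left to right, this step is a 1,3-dipolar cycloaddition of a diazo compound to an imine. The diazo compound is `COC(=O)[C:2](C#N)=[N+:8]=[N-:9]`. Its carbon C2 carries no hydrogen and has three neighbours: the carbonyl carbon of a methyl ester group, the carbon of a cyano group, and N8. The chain of C2, N8 and N9 is drawn with a double bond from C2 to N8 and a double bond from N8 to N9. The central atom N8 bears a positive formal charge, and the terminal atom N9 bears a negative formal charge. The imine is `C/[N:7]=[CH:3]/CC(F)F`. Its double bond joins C3 to N7. N7 carries a methyl group. C3 carries one hydrogen and a methylene carbon, and that methylene carbon bears a difluoromethyl group, which places the two fluorine atoms on a carbon one atom removed from C3.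

Two bonds form in this step. C2-C3 is a new bond between the carbon of the diazo compound and the carbon of the imine. N9-N7 is a new bond between the terminal nitrogen of the diazo compound and the nitrogen of the imine. C2-N8 drops to a single bond, and C3-N7 drops to a single bond. N8 and N9 are drawn with a double bond on both sides of the arrow, and the drawn product places no formal charge on them. The product is `COC(=O)[C@@:2]1(C#N)[N:8]=[N:9][N:7](C)[C@@H:3]1CC(F)F`. Its ring has five atoms, in the sequence C2, N8, N9, N7, C3. In that ring C2 holds the methyl ester group and the cyano group, so it bears no hydrogen and is bonded to four different groups. C3 holds its hydrogen and the side chain with the difluoromethyl group, and N7 keeps its methyl group. C2 and C3 are both drawn as stereocentres. Between the two ends of the path, at the saddle point, the reacting atoms C2, C3, N7, N9 and N8 form a ring of five atoms.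

At B3LYP-D3(BJ)/def2-SVP in the gas phase: electronic energies, counted from the complex of the two partners; a bond's progress is the share made of its change in Wiberg bond order between the path's two ends. The barrier comes to 29.9 kcal/mol, the reaction energy to -6.7 kcal/mol. At the saddle point C2-C3 measures 2.11 Å (bond order 0.43) and N9-N7 measures 1.95 Å (bond order 0.47). The 53 steps of its class, computed alike, have a median of 37% for how far the two forming bonds have come at the saddle point, and eight of ten lie between 33% and 41%; here it is 42% on the mean: this step lies at the upper edge of that span, within a point of its end. Cut in two at their median reaction energy, -14.6 kcal/mol, these steps part so: the more downhill half has its saddle points at a median of 34%, the other half at 40%: in this class the bonds have come less far at the saddle points of the more downhill steps; this step is of the less downhill half. Beside two other classes computed alike, from the most downhill on, each with its median reaction energy and the median of how far the bonds have come at its saddle points: a Curtius rearrangement, 222 steps: -47.6 kcal/mol, 34%; this step's class, 53 steps: -14.6 kcal/mol, 37%; a retro-hetero-Diels-Alder loss of carbon dioxide from a 3,6-dihydro-2-pyranone to a diene, 494 steps: -0.4 kcal/mol, 53%. In 60 of every 100 steps of this step's class the bond that stands in C2-C3's place is further along at the saddle point than the one in N9-N7's, in 0 the other way round; in 40 the two are level or no call can be made; for this step no call can be made. In this step's class the bonds have come within 4 points of the class's median in eight of ten or more of the steps: so much to allow for on a next step of the class; less far the more downhill that next step is. At the more reliable ωB97M-V/def2-TZVP the median reaction energy for the Curtius rearrangement would be about -56 kcal/mol in place of -47.6 kcal/mol.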